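`COC(=O)[C@]1(NC(C)=O)C[C@H:8]2[C:9](=O)[O:4][C@@H:2]1[CH:3]=[CH:5]2>>O=[C:9]=[O:4].COC(=O)[C@]1(NC(C)=O)C[CH:8]=[CH:5][CH:3]=[CH:2]1`

`COC[C@@]1(C(=O)OC)C[C@H:8]2[C:9](=O)[O:4][C@@H:2]1[CH:3]=[CH:5]2>>O=[C:9]=[O:4].COC[C@@]1(C(=O)OC)C[CH:8]=[CH:5][CH:3]=[CH:2]1`

The pair shown is made of two reactions of a single class: each time, from left to right as drawn, a retro-Diels-Alder loss of carbon dioxide from the bicyclic adduct of a 2-pyrone and an alkene.

One group tells these two apart: the acetamido member carries an acetamido group, attached through its nitrogen, and the methoxymethyl member carries a methoxymethyl group, attached through its methylene carbon, on the same unlabelled ring carbon. Reading the schemes as any synthetic chemist reads a drawing, the left-hand side of each reaction is one molecule, a bridged bicyclic lactone. Its bridgeheads are C2 and C8. One bridge between them is the lactone link of O4 and C9, another is the alkene of C3 and C5, and the third is a ring methylene plus the carbon that bears the changed group. The right-hand side is two molecules: carbon dioxide and a cyclohexadiene, the six-membered ring that remains. Carbon dioxide holds C9 and O4; the ring holds C2, C3, C5 and C8. In both reactions, C8-C9 and C2-O4 are gone. C8-C5 rises to a double bond, and so does C3-C2, while C5-C3 drops to a single bond. O4-C9 rises to a double bond in the carbon dioxide. The changed group stands on no atom whose bonds change. On the left-hand side, the carbon that bears it is bonded directly to C2, so the group stands next to that atom; the ring methylene separates that carbon from C8, so C8 is further off. On the right-hand side, that carbon again has C2 as a neighbour, now at one end of the diene, and the ring methylene again separates it from C8.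

Only the medium changes; the reaction energies stay electronic and at B3LYP-D3(BJ)/def2-SVP; the same structures, those optimised in the gas phase, are used in both media; two reaction energies within 1.0 kcal/mol of each other are too close to call; otherwise the more negative one is named as the lower; right-hand side less left-hand side, taken between the separate, relaxed molecules of the two sides: that is either member's reaction energy.

The reaction energies in the gas phase are -3.1 kcal/mol (the acetamido member) and -2.4 kcal/mol (the methoxymethyl member): too close to call, the difference being 0.7 kcal/mol.

In a conductor-like polarizable continuum model of acetonitrile the acetamido member shows a reaction energy of -1.0 kcal/mol, the methoxymethyl member one of 0.5 kcal/mol: a difference of 1.5 kcal/mol, and the acetamido member lies lower.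

Subtracting the acetamido member's reaction energy from the methoxymethyl member's gives the energy of a formal exchange: the methoxymethyl member's reaction forwards, the acetamido member's backwards.

From the gas phase to the conductor-like model of acetonitrile, +2.1 kcal/mol is the shift of the acetamido member's reaction energy and +2.9 kcal/mol that of the methoxymethyl member's; the difference was +0.7 kcal/mol and becomes +1.5 kcal/mol: a change of 0.8 kcal/mol.

Within the class (107 counted pairs from 109 reactions), a reaction energy shifts by 3.6 kcal/mol in the median, a difference by 0.5 kcal/mol (sizes only); eight in ten differences change by 0.9 kcal/mol at most; a lower member is named in the gas phase in 50 pairs; in the conductor-like model of acetonitrile that member stays lower in 41, gives way in none, and the call is too close in 9; this pair was itself counted for the class.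

If a further pair from the class is to be judged, carry the difference in the gas phase over unchanged; eight times out of ten the difference in the conductor-like model of acetonitrile lies within 0.9 kcal/mol of that; in 41 of the 50 ranked pairs the lower member stays the same; a difference changes by 0.5 kcal/mol in the median, a reaction energy on its own shifts by 3.6 kcal/mol: at least twice as much; the counts compare one setting with the other and give no verdict on the continuum model.

In this pair the difference changes by 0.8 kcal/mol, within the rule's 0.9 kcal/mol; and a ranking is possible in the conductor-like model of acetonitrile (the acetamido member lower) but not in the gas phase.

How often such an estimate holds was counted on some computed cases of the class; for further cases it may hold less often.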